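`[CH:6]#[N+:8][O-:5].CC(C)(C)/[CH:4]=[CH:9]/[N+](=O)[O-]`

The bonds to be made are C6-C9 and O5-C4, and the multiple bonds to be cut back are C6-N8 and C9-C4, in this reaction: `[CH:6]#[N+:8][O-:5].CC(C)(C)/[CH:4]=[CH:9]/[N+](=O)[O-]>>CC(C)(C)[C@@H:4]1[O:5][N:8]=[CH:6][C@H:9]1[N+](=O)[O-]`. The step drawn here, read from left to right, is a 1,3-dipolar cycloaddition of a nitrile oxide to an alkene. The left side holds two molecules. One is the parent nitrile oxide: C6 carries one hydrogen and a triple bond to N8, N8 bears a formal positive charge, and O5, bonded to N8, bears a formal negative charge. The other is an alkene drawn trans, with a tert-butyl group on C4, a nitro group on C9 and one hydrogen on each of these two carbons. The right side holds one molecule, a five-membered ring of C4, O5, N8, C6 and C9. C6-C9 forms between the nitrile oxide carbon and the alkene carbon that carries the nitro group. O5-C4 forms between the nitrile oxide oxygen and the alkene carbon that carries the tert-butyl group. C9-C4 drops to a single bond, and C6-N8 drops to a double bond. The drawing of the product shows no formal charge on N8 or O5. C4 and C9 are drawn there as stereocentres. The geometries come from B3LYP-D3(BJ)/def2-SVP and stay the same at both levels; reaction energies are differences between the separate, relaxed molecules of the two sides; the energies are electronic, in the gas phase. For this step the calculation gives a reaction energy of -42.9 kcal/mol at B3LYP-D3(BJ)/def2-SVP and of -48.2 kcal/mol at ωB97M-V/def2-TZVP; the shift is -5.3 kcal/mol. Among the 1,539 steps counted for this class, the shift has a median of -7.2 kcal/mol, eight of ten from -9.6 kcal/mol to -5.8 kcal/mol; this step is among those counted and lies over that span. As to a further step of the class, the estimate of the reaction energy at ωB97M-V/def2-TZVP is the value at B3LYP-D3(BJ)/def2-SVP less 7.2 kcal/mol, allowing 2.4 kcal/mol, as far as that span reaches from the median; the margin tells how well the one level can stand in for the other in this class, not how accurate either is. Applied to this step, the rule turns -42.9 kcal/mol into -50.1 kcal/mol (less 7.2 kcal/mol), where ωB97M-V/def2-TZVP gives -48.2 kcal/mol; the two values lie 1.9 kcal/mol apart, inside the margin; a step beyond the span's end nearer the median can still lie inside the margin, which is the span's longer side.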